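`CC[N+:7](=[CH2:6])[O-:3].CO[C:5](C)=[CH2:1]`

The nitrone `CC[N+:7](=[CH2:6])[O-:3]` carries an ethyl group on N7, and C6 and O3 are the two ends of its dipole. Its partner is an alkene with a methylene end, C1, and two groups on C5: `CO[C:5](C)=[CH2:1]` in the methoxy member and `C[C:5](C(F)(F)F)=[CH2:1]` in the trifluoromethyl member. Both alkenes have a methyl group on C5, and the second group there is the one change. Two bonds form, C6-C1 and O3-C5, and a ring of five atoms closes, as drawn for the methoxy member in `CC[N+:7](=[CH2:6])[O-:3].CO[C:5](C)=[CH2:1]>>CC[N:7]1[CH2:6][CH2:1][C@@:5](C)(OC)[O:3]1`. The varied group sits directly on C5, an atom that gains a bond.

From these structures the methoxy group would be expected to push electron density into the alkene and polarise it to suit the nitrone. The forecaster reasoned that the oxygen lone pair would ease the positive character developing at C5. The forecaster argued that the trifluoromethyl group would pull on the alkene and offer C5 no such support. The forecaster concluded that the methoxy member would have the lower barrier. It expected a distinct gap between the two members.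

For the energies, here the level is ωB97M-V/def2-TZVP//B3LYP-D3(BJ)/def2-SVP in the gas phase, energies are told in electronic energy and a barrier is measured from the separated molecules, save where something else is named. Each member's transition state is the endo one; the exo paths are not compared here. Endo and exo go by the alkene's methyl group here, and not by its trifluoromethyl or ether group. The blind forecast that the methoxy member would have the lower barrier does not hold: the barrier in electronic energy above the separated molecules at ωB97M-V/def2-TZVP//B3LYP-D3(BJ)/def2-SVP in the gas phase for the trifluoromethyl member, 11.6 kcal/mol, is lower than that for the methoxy member, 15.1 kcal/mol. As for the size of the effect, the blind forecast of 4.0 kcal/mol for the gap by which the methoxy member would lie below the other, both barriers taken in electronic energy above the separated molecules at ωB97M-V/def2-TZVP//B3LYP-D3(BJ)/def2-SVP in the gas phase, came out 7.5 kcal/mol too large. Set side by side, the barrier in electronic energy above the separated molecules at ωB97M-V/def2-TZVP//B3LYP-D3(BJ)/def2-SVP in the gas phase of the trifluoromethyl member lies 3.5 kcal/mol below that of the methoxy member. For a second reading of the same two barriers, the barrier in electronic energy above the separated molecules at B3LYP-D3(BJ)/def2-SVP in the gas phase for the methoxy member, 9.6 kcal/mol, is higher than that for the trifluoromethyl member, 6.0 kcal/mol. The two reactions end in the rings `CCN1CC[C@@](C)(OC)O1` and `CCN1CC[C@](C)(C(F)(F)F)O1`. For the overall step, the reaction energy in electronic energy between the separate, relaxed molecules of the two sides at ωB97M-V/def2-TZVP//B3LYP-D3(BJ)/def2-SVP in the gas phase for the methoxy member, -37.3 kcal/mol, and that for the trifluoromethyl member, -36.9 kcal/mol, are about the same.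

The varied group stands on C5. The bond to ask about next is O3-C5. At the saddle points, O3-C5 at the transition state of the methoxy member, 2.29 Å, is longer than that bond at the transition state of the trifluoromethyl member, 2.16 Å. The other bond that forms, C6-C1, joins C6 to C1, the neighbour of C5. Charges are IAO charges and bond orders are Wiberg bond orders in the IAO basis, at B3LYP-D3(BJ)/def2-SVP. The transition state is early in both members. The two members are about the same in the C6-C1 distance and the charge on C6, all at the transition state. On C5 itself, the charge on C5 at the transition state of the trifluoromethyl member, 0.01 e, is more negative than that at the transition state of the methoxy member, 0.26 e. On the methylene end, the charge on C1 at the transition state of the methoxy member, -0.36 e, is more negative than that at the transition state of the trifluoromethyl member, -0.32 e. On the oxygen of the nitrone, the charge on O3 at the transition state of the methoxy member, -0.52 e, is more negative than that at the transition state of the trifluoromethyl member, -0.43 e.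

And the charge on O3, how does it go with the barrier?

In this pair the lower barrier in electronic energy above the separated molecules at ωB97M-V/def2-TZVP//B3LYP-D3(BJ)/def2-SVP in the gas phase goes with the less negative charge on O3 at the transition state.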